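Before any number is trusted, it is worth seeing what the drawn structures alone can tell. The first partner, `Clc1ccccc1[C:5]#[N+:1][O-:8]`, is a nitrile oxide: C5 is triply bonded to N1, N1 carries the formal positive charge, and O8 carries the negative one. C5 is attached to a benzene ring that bears a chlorine next to the point of attachment. The second partner, `O=C[C:7](Cl)=[CH2:3]`, is an alkene. Its C3 is a plain methylene end, while C7 holds both a chlorine and the aldehyde group. The product, `O=C[C@@:7]1(Cl)[O:8][N:1]=[C:5](c2ccccc2Cl)[CH2:3]1`, contains a ring of five atoms in which C5 is joined to C3 and O8 to C7.

From this, the bookkeeping is clear. Two bonds form: C5-C3 is a new bond, and O8-C7 is a new bond as well. C5-N1 drops to a double bond, and C3-C7 drops to a single bond. The reacting atoms form a ring of five at the transition state, with the aldehyde's carbonyl group s-cis to the reacting C3-C7 double bond.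

What the drawings leave open is the following. How high is the barrier? Where on the path does the transition state lie? Do the two new bonds appear side by side, or one after the other?

An energy means nothing until its convention is fixed: what follows is electronic energy at B3LYP-D3(BJ)/def2-SVP in the gas phase wherever nothing else is named, with each barrier counted from the complex of the two partners. A word on bond progress needs its definition too: the charges are IAO charges and the bond orders are of Wiberg's kind, in the IAO basis.

The height comes next. The climb comes out as a 13.6 kcal/mol barrier in electronic energy above the complex of the two partners at B3LYP-D3(BJ)/def2-SVP in the gas phase. A sceptic wants a second opinion on the same geometry, and it is a 17.1 kcal/mol barrier in electronic energy above the complex of the two partners at ωB97M-V/def2-TZVP//B3LYP-D3(BJ)/def2-SVP in the gas phase.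

Where is this summit located? In the calculation, the transition state comes at 30% of the stretch of the path in which the bonds change.

Now the path beyond the summit. The things to look at are the two gaps that must close, one at the methylene end and one at the chlorine-bearing carbon. The computed path shows that 50% into the stretch of the path in which the bonds change, the electronic energy at B3LYP-D3(BJ)/def2-SVP in the gas phase stands at 6.3 kcal/mol above the complex of the two partners; C5-C3 is 1.79 Å long (bond order 0.73), O8-C7 is 2.29 Å long (0.33).

What remains to be known is how the ring looks close to the product end, again at both new bonds and in the energy. There, 96% into that stretch the energy stands at -25.1 kcal/mol; C5-C3 is 1.53 Å long (bond order 0.98), O8-C7 is 1.56 Å long (0.85).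

The last question concerns the sequence of the two closures, and the answer is that along the path C5-C3 changes before O8-C7.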